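I start with the drawing. I write the step down: `[CH3:5][OH:9].COC(C[C:3](C)=[O:7])OC>>[CH2:5]=[O:9].COC(C[C@@H:3](C)[OH:7])OC`.

On the left, C5 is a carbon with three hydrogens and one oxygen. One of those hydrogens is H5. The oxygen is O9, a hydroxyl oxygen, and it carries H9. The other partner has its reacting centre at C3. C3 carries a methyl group and a methylene group, and it is double-bonded to O7. The methylene group leads on to a carbon with two methoxy groups. That carbon lies outside the changes, and I keep to the named atoms. On the right, C5 still has two hydrogens and is double-bonded to O9. C3 now holds the former H5, and O7 holds the former H9.

As drawn, from left to right, this step is an uncatalysed transfer of two hydrogens from an alcohol to a carbonyl group.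

I count the changes. Two bonds form: H5-C3 and H9-O7. Two bonds break: H5-C5 and O9-H9. C5-O9 rises to a double bond. C3-O7 drops to a single bond. So H5 moves from carbon to carbon, and H9 moves from oxygen to oxygen. Those two hydrogens are what I follow.

Now I fix the terms for the numbers. Unless something else is named, an energy here is an electronic energy at B3LYP-D3(BJ)/def2-SVP in the gas phase, and a barrier is counted from the complex of the two partners. The bond orders are of Wiberg's kind, in the IAO basis.

I need a place on the path. Where does the transition state lie? The transition state comes at 43% of the stretch of the path in which the bonds change.

How high does it stand? The calculation gives a 34.2 kcal/mol barrier in electronic energy above the complex of the two partners at B3LYP-D3(BJ)/def2-SVP in the gas phase. Beside it stands a 39.3 kcal/mol barrier in electronic energy above the complex of the two partners at ωB97M-V/def2-TZVP//B3LYP-D3(BJ)/def2-SVP in the gas phase.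

The atoms to watch are H5 and H9. 43% into the stretch of the path in which the bonds change, the electronic energy at B3LYP-D3(BJ)/def2-SVP in the gas phase stands at 34.2 kcal/mol above the complex of the two partners; H5-C3 is 1.35 Å long (bond order 0.45), H9-O7 is 1.16 Å long (0.47), H5-C5 is 1.33 Å long (0.48), O9-H9 is 1.22 Å long (0.40).

I take H5 on its own. Which of H5-C5 and H5-C3 has come further at the transition state? At the transition state, H5-C5 and H5-C3 are about equally far along. Now H9. Which of H9-O7 and O9-H9 has come further there? At the transition state, H9-O7 and O9-H9 are about equally far along.

That leaves the two hydrogens against each other. Do H9-O7 and H5-C3 change together or one after the other? Along the path H9-O7 and H5-C3 change together. The path has a single stage.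

I go on to H5 at C3 and H9 at O7. 97% into the stretch of the path in which the bonds change, the electronic energy at B3LYP-D3(BJ)/def2-SVP in the gas phase stands at 19.0 kcal/mol above the complex of the two partners; H5-C3 is 1.11 Å long (bond order 0.85), H9-O7 is 0.98 Å long (0.78), H5-C5 is 1.81 Å long (0.08), O9-H9 is 1.72 Å long (0.09).

At 97% of that stretch the path is not yet at its end: the energy there lies 7.3 kcal/mol above the minimum at the product end of the path. The calculation finds a reaction energy of 11.7 kcal/mol in electronic energy between the minima at the two ends of the path at B3LYP-D3(BJ)/def2-SVP in the gas phase.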